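The reaction as drawn is `C1C[N+:2]([O-:8])=[CH:3]C1.c1coc([C:5]#[CH:1])c1>>c1coc([C:5]2=[CH:1][C@H:3]3CCC[N:2]3[O:8]2)c1`. In the nitrone `C1C[N+:2]([O-:8])=[CH:3]C1`, the reacting unit lies partly inside a five-membered ring. N2 carries a positive formal charge and is double-bonded to C3, and both atoms belong to the ring. O8 is bonded to N2 outside the ring and carries a negative formal charge. C3 bears one hydrogen and a ring methylene. In the alkyne `c1coc([C:5]#[CH:1])c1`, C1 and C5 share a triple bond. C1 bears a hydrogen, and C5 bears a furan ring, attached through the furan carbon next to the ring oxygen.

Which atom can go to which? C3 and O8 each need a new partner on the alkyne, and there are two ways to pair them. On the path called substituted carbon at oxygen, C3-C1 forms and O8-C5 forms, giving `[CH:1]1=[C:5](c2ccco2)[O:8][N:2]2CCC[C@H:3]12`, with the furan ring on the carbon bonded to oxygen. On the path called substituted carbon at carbon, C3-C5 forms and O8-C1 forms, giving `[CH:1]1=[C:5](c2ccco2)[C@H:3]2CCC[N:2]2[O:8]1`, with the furan ring on the carbon bonded to C3. Two bonds form on each path, and each product holds a new five-membered ring made of N2, C3, O8, C1 and C5.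

Which pairing should come with the smaller barrier? The forecaster reasoned that the alkyne's donating orbital would have its larger coefficient on the unsubstituted C1. It reasoned that the nitrone's accepting orbital would have its larger coefficient on C3. Matching these should put C1 onto C3 and leave C5 to close onto O8. The forecaster argued that the furan ring should also find more room beside the small O8 than beside the ring carbon C3. The forecaster expected that the substituted carbon at oxygen path would have the lower barrier, and it guessed a size for the gap.

What follows is electronic energy at ωB97M-V/def2-TZVP on geometries from B3LYP-D3(BJ)/def2-SVP in the gas phase, with each barrier counted from the separated molecules, wherever nothing else is named. The blind forecast that the substituted carbon at oxygen path would have the lower barrier does not hold: the barrier in electronic energy above the separated molecules at ωB97M-V/def2-TZVP//B3LYP-D3(BJ)/def2-SVP in the gas phase on the substituted carbon at oxygen path, 13.3 kcal/mol, is higher than that on the substituted carbon at carbon path, 9.8 kcal/mol. As for the size of the separation, the blind forecast of 2.5 kcal/mol for the gap by which the substituted carbon at oxygen path would lie below the other, both barriers taken in electronic energy above the separated molecules at ωB97M-V/def2-TZVP//B3LYP-D3(BJ)/def2-SVP in the gas phase, came out 6.0 kcal/mol too large.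

What do the two transition states look like? In each, the reacting atoms form a ring of five atoms. The bond orders are of Wiberg's kind, in the IAO basis and the charges are IAO charges, at B3LYP-D3(BJ)/def2-SVP. C3-C1 stands at 38% of its change in bond order at the transition state of the substituted carbon at oxygen path, and O8-C5 stands at 22% of its change in bond order. At the transition state of the substituted carbon at oxygen path, C3-C1 is further along than O8-C5. Turning to the other pairing, C3-C5 stands at 29% of its change in bond order at the transition state of the substituted carbon at carbon path, and O8-C1 stands at 34% of its change in bond order. At the transition state of the substituted carbon at carbon path, O8-C1 and C3-C5 are about equally far along.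

Where do these points stand along the paths? The transition state is early in both paths.

How do the two barriers compare? In the calculation, the substituted carbon at carbon path is favoured over the substituted carbon at oxygen path, of the paths computed. In numbers, the barrier in electronic energy above the separated molecules at ωB97M-V/def2-TZVP//B3LYP-D3(BJ)/def2-SVP in the gas phase of the substituted carbon at carbon path lies 3.5 kcal/mol below that of the substituted carbon at oxygen path.

Where do the two transition states differ among the reacting atoms? Start with the ring carbon of the nitrone: the charge on C3 at the transition state of the substituted carbon at oxygen path, -0.04 e, and that at the transition state of the substituted carbon at carbon path, -0.03 e, are about the same. At the oxygen end, the two paths show O8 with a charge of -0.42 e at the transition state of the substituted carbon at oxygen path and O8 with a charge of -0.40 e at the transition state of the substituted carbon at carbon path. The alkyne carbons come next, with C1 with a charge of -0.25 e at the transition state of the substituted carbon at oxygen path and C5 with a charge of -0.02 e. The same two atoms on the other path show C1 with a charge of -0.13 e at the transition state of the substituted carbon at carbon path and C5 with a charge of -0.15 e.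

Do the products separate the paths? The reaction energy in electronic energy between the separate, relaxed molecules of the two sides at ωB97M-V/def2-TZVP//B3LYP-D3(BJ)/def2-SVP in the gas phase on the substituted carbon at oxygen path, -52.2 kcal/mol, and that on the substituted carbon at carbon path, -53.0 kcal/mol, are about the same.

A last question is what the barriers look like with the method that produced the geometries. The barrier in electronic energy above the separated molecules at B3LYP-D3(BJ)/def2-SVP in the gas phase on the substituted carbon at oxygen path, 7.8 kcal/mol, is higher than that on the substituted carbon at carbon path, 5.0 kcal/mol.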